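`[CH2:4]=[N+:5]=[N-:8].CC(C)(C)[C:7]1=[CH:2]CCC1>>CC(C)(C)[C@:7]12CCC[C@H:2]1[CH2:4][N:5]=[N:8]2`

`[CH2:4]=[N+:5]=[N-:8].CC(C)C[C:7]1=[CH:2]CCC1>>CC(C)C[C@:7]12CCC[C@H:2]1[CH2:4][N:5]=[N:8]2`

Taken from left to right as drawn, each of the two reactions is a 1,3-dipolar cycloaddition of a diazo compound to an alkene.

Both the tert-butyl member and the isobutyl member put the same diazomethane on the left-hand side, with C4 as its carbon, N5 as its central nitrogen and N8 as its end nitrogen, and both pair it with a cyclopentene whose ring double bond runs between C7 and C2. C2 carries a hydrogen and C7 carries the substituent. On the right-hand side of each reaction stands one fused bicyclic molecule: the five-membered carbon ring shares its C2-C7 edge with a new five-membered ring built from C2, C4, N5, N8 and C7. Two new bonds make that ring: C4-C2 forms and N8-C7 forms. C2-C7 drops to a single bond, and C4-N5 drops to a single bond. The formal plus and minus charges on N5 and N8 are gone from the right-hand side. The one change between the members is the group on C7. In the tert-butyl member that group is bonded to C7 through a carbon carrying three methyl groups; in the isobutyl member it is bonded to C7 through a methylene carbon, and the branching carbon with its two methyl groups is the next atom out. On both sides of each reaction the group sits directly on C7, an atom whose bonds change, next to C2.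

One definition serves both members: right-hand side less left-hand side, taken between the separate, relaxed molecules of the two sides; gas phase and electronic energy are common to the four reaction energies; reactants and products keep the structures optimised at B3LYP-D3(BJ)/def2-SVP, at whichever level their energy is computed; a difference of 1.0 kcal/mol or less is too close to call; above that, the lower reaction energy is the more negative or less positive one.

The tert-butyl member has a reaction energy of -36.3 kcal/mol at B3LYP-D3(BJ)/def2-SVP, the isobutyl member one of -34.7 kcal/mol: the tert-butyl member is lower in reaction energy by 1.6 kcal/mol.

At B3LYP-D3(BJ)/def2-TZVP, -31.2 kcal/mol is computed as the reaction energy of the tert-butyl member, -29.6 kcal/mol as that of the isobutyl member, so that the tert-butyl member lies 1.6 kcal/mol lower.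

The difference, the isobutyl member's reaction energy less the tert-butyl member's, is itself a reaction energy: that of a formal exchange, the isobutyl member's reaction run forwards and the tert-butyl member's run backwards.

From B3LYP-D3(BJ)/def2-SVP to B3LYP-D3(BJ)/def2-TZVP, +5.1 kcal/mol is the shift of the tert-butyl member's reaction energy and +5.1 kcal/mol that of the isobutyl member's; the difference is +1.6 kcal/mol both times: unchanged to the tenth.

Within the class (134 counted pairs from 154 reactions), the median sizes are 4.3 kcal/mol for the shift of a reaction energy and 0.6 kcal/mol for the change of a difference; in eight pairs out of ten the change stays at 1.1 kcal/mol or less; a lower member is named at B3LYP-D3(BJ)/def2-SVP in 94 pairs; at B3LYP-D3(BJ)/def2-TZVP that member stays lower in 82, gives way in none, and the call is too close in 12; this pair was itself counted for the class.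

If a pair is a new one of this class, the difference at B3LYP-D3(BJ)/def2-TZVP can be put equal to the one at B3LYP-D3(BJ)/def2-SVP, a rule that is off by 1.1 kcal/mol or less eight times out of ten; in 82 of the 94 ranked pairs the lower member stays the same; single reaction energies are shifted at least twice as much, 4.3 kcal/mol against 0.6 kcal/mol in the median; the accuracy of either level is not what these counts test.

The rule holds exactly here: the difference is the same to the tenth at both settings; the ranking is the same both times: the tert-butyl member lies lower at B3LYP-D3(BJ)/def2-SVP and at B3LYP-D3(BJ)/def2-TZVP.

How often such an estimate holds was counted on some computed cases of the class; for further cases it may hold less often.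

With the geometries unchanged, a better level, ωB97M-V/def2-TZVP, gives reaction energies of -41.6 kcal/mol for the tert-butyl member and -39.6 kcal/mol for the isobutyl member.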